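As drawn, the dipole `Br[C:3]#[N+:1][O-:9]` carries a bromine atom on C3 and a formal negative charge on O9, with the positively charged N1 between them. Its partner `CC(=O)C1=CC(=O)[CH:7]=[CH:6]C1=O` is a six-membered ring with two ring carbonyl groups. C7 and C6 each bear one hydrogen and each stand next to one of these carbonyl carbons, while the acetyl group sits on the other double bond of the ring. In the step, C3-C7 forms and O9-C6 forms, and a five-membered ring is fused onto the six-membered one, giving `CC(=O)C1=CC(=O)[C@@H:7]2[C:3](Br)=[N:1][O:9][C@@H:6]2C1=O`.

From the structures, the forecaster reasoned that the two flanking carbonyl groups should make the attacked double bond strongly electrophilic. It thought that the bromine on the dipole carbon would make the dipole somewhat less nucleophilic, but that the gap between the frontier orbitals would stay small. The acetyl group was expected to pull further electron density out of the conjugated ring. The forecaster argued that an electronic energy would not carry the entropic price of joining two molecules, so the barrier should lie in the range it thought typical of activated cases. For the reaction energy, the forecaster reasoned that two new single bonds would replace two pi bonds, that the conjugation of the remaining enedione with the acetyl group should survive, and that the halogenated dipole should start high in energy.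

A convention comes before any number: energies are given in electronic energy at ωB97M-V/def2-TZVP//B3LYP-D3(BJ)/def2-SVP in the gas phase, unless something else is named, and a barrier is counted from the separated molecules. For the saddle point the calculation gives a barrier of 6.2 kcal/mol in electronic energy above the separated molecules at ωB97M-V/def2-TZVP//B3LYP-D3(BJ)/def2-SVP in the gas phase. On the height of this climb, the blind forecast of 12.0 kcal/mol for the barrier in electronic energy above the separated molecules at ωB97M-V/def2-TZVP//B3LYP-D3(BJ)/def2-SVP in the gas phase lies 5.8 kcal/mol over the calculated value. The product side is described by a reaction energy of -48.6 kcal/mol in electronic energy between the separate, relaxed molecules of the two sides at ωB97M-V/def2-TZVP//B3LYP-D3(BJ)/def2-SVP in the gas phase. The blind forecast of -40.0 kcal/mol for the reaction energy in electronic energy between the separate, relaxed molecules of the two sides at ωB97M-V/def2-TZVP//B3LYP-D3(BJ)/def2-SVP in the gas phase lies 8.6 kcal/mol over the calculated value.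

From where the count starts is the next question. For the same saddle point the optimised structures yield a barrier of 13.8 kcal/mol in electronic energy above the complex of the two partners at ωB97M-V/def2-TZVP//B3LYP-D3(BJ)/def2-SVP in the gas phase. At the level of the geometries themselves, counted from the complex of the two partners the barrier in electronic energy at B3LYP-D3(BJ)/def2-SVP in the gas phase is 9.5 kcal/mol higher than counted from the separated molecules. The depth of the complex is no sharp number here: in a double-zeta basis close partners borrow each other's basis functions, and that lowers both the complex and the transition state by a few kcal/mol against the separated molecules.

Next comes the level of theory on fixed geometries: keeping the structures of the saddle point and of the minima on both sides as B3LYP-D3(BJ)/def2-SVP gave them, the barrier in electronic energy above the separated molecules in the gas phase is 1.6 kcal/mol at B3LYP-D3(BJ)/def2-SVP, 8.2 kcal/mol at B3LYP/6-31G(d), 5.8 kcal/mol at M06-2X/6-31G(d), 9.8 kcal/mol at M06-2X/def2-TZVP and 6.2 kcal/mol at ωB97M-V/def2-TZVP. Continuum media are the remaining variation. For acetonitrile, going from the gas phase to the SMD (solvation model based on density) continuum model of acetonitrile at B3LYP-D3(BJ)/def2-SVP, in electronic energy, raises the barrier, counted from the separated molecules, by 1.1 kcal/mol. For toluene, going from the gas phase to the SMD (solvation model based on density) continuum model of toluene at B3LYP-D3(BJ)/def2-SVP, in electronic energy, raises the barrier, counted from the separated molecules, by 1.3 kcal/mol.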